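I begin with what the forecaster had. It had the drawn structures and the bonds that change. It had no number from the calculation. I look at the same drawing: `c1(C)cc[c:6]([cH:4][cH:1]1)NC([C@H]1N(CCC1)S(=O)(c1c2c(ccc1)cccn2)=O)=O.[CH3:2]>>c1(cccc2c1nccc2)S(=O)(N1CCC[C@H]1C(=O)N[C:6]1[C@H:4]([CH3:2])[CH:1]=C(C=C1)C)=O`

What happens here is an attack of a small carbon radical on a ring carbon of a six-membered aromatic ring.

I read the labels. C2 is the carbon of the methyl radical. C4 sits between C1 and C6 in the ring, and C6 carries the amide nitrogen. One bond forms, C4-C2. In the drawn product, C4-C6 and C1-C4 are single bonds.

Now I retell the reasoning, one step at a time. The forecaster reasoned that attack at C4 would spread the unpaired spin over C6, C1 and the remote ring carbon. It reasoned that the nitrogen lone pair should stabilize the spin on C6, although the carbonyl group would compete for that lone pair. The forecaster judged that a plain benzene ring would provide the baseline electronic barrier. It expected the nitrogen to lower that value a little and the ortho amide to raise it slightly. The forecaster argued that the ring should pay a price on addition. It reasoned that the new carbon-carbon sigma bond should still make the step release energy. The forecaster concluded that the transition state should be early to moderately early. It reasoned that a free-energy penalty should come on top because two species become one. The forecaster concluded with one figure for the free energy barrier. It expected the forming C4-C2 bond at the transition state to be long. It also expected that bond to be shorter than in additions to activated alkenes.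

That is the forecast. I turn to the calculation.

The zero is the separate molecules, with gas-phase free energy (low modes after Grimme, 298 K, 1 atm).

A neural network potential named OrbMol v2 supplied both geometries and energies.

I take the balance between the two sides now. I write down a -3.8 kcal/mol reaction energy between the separate, relaxed molecules of the two sides.

Next comes the climb. This step has a barrier that comes to 18.7 kcal/mol. The barrier comes from one initial conformer.

The blind forecast of 17.0 kcal/mol for the barrier came out 1.7 kcal/mol too low.

I move on to the geometry and look at the two ring bonds at C4. The reactant has a C4-C6 distance of 1.39 Å at the start of the path and C1-C4 measuring 1.39 Å at the reactant end. The transition state has C4-C6 of length 1.41 Å in the transition structure and C1-C4 measuring 1.41 Å at the saddle. The product has C4-C6 measuring 1.50 Å in the path's last minimum and C1-C4 measuring 1.50 Å at the end of the path.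

One bond remains, the new one. The product has C4-C2 at 1.55 Å at the end of the path. The transition state has C4-C2 measuring 2.19 Å at the saddle point.

The forecast of 2.28 Å for C4-C2 came out 0.09 Å too long. The potential mimics ωB97M-V with def2-TZVPD. One shift fitted to DFT on steps of this kind raised the energy of the separated reactants by four tenths of a kcal/mol.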